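Bonds to make and break in `FC(F)(F)C[C:8]#[CH:6].C[S:1][OH:2]>>C[S@:1]([C:8](CC(F)(F)F)=[CH2:6])=[O:2]`: C6-H2 and C8-S1 form, O2-H2 breaks. As drawn, from left to right, this step is a syn addition of a sulfenic acid to an alkyne over five centres, giving the vinyl sulfoxide. Now the partners, for later me. The alkyne is `[CH:6]#[C:8]CC(F)(F)F`, a terminal one: C6 is the open end of the triple bond and carries a single hydrogen, and C8 carries the side chain, a methylene group joined to a trifluoromethyl group. The sulfenic acid is `C[S:1][OH:2]`, and it is a short chain: S1 carries a methyl group and a single bond to O2, and O2 carries H2, its sole hydrogen. Neither molecule has a formal charge, and the product has none either. What is new in the product: C6-C8 drops to a double bond, with C6 now a methylene end that holds the former H2 and its original hydrogen. C8 bears S1 beside the side chain. The sulfur-oxygen bond is drawn double, and S1 is drawn as a stereocentre, with methyl, C8 and O2 around it. On geometries from B3LYP-D3(BJ)/def2-SVP throughout: electronic energies in the gas phase, with barriers from the separated molecules. 7.2 kcal/mol at B3LYP-D3(BJ)/def2-SVP, 12.9 kcal/mol at ωB97M-V/def2-TZVP: this step's barrier moves by +5.7 kcal/mol between the two. Computed alike, 338 steps of its class show a median move of +6.1 kcal/mol; eight of ten of those steps lie between +5.4 kcal/mol and +6.8 kcal/mol: this step lies inside that span. On a next step computed alike the B3LYP-D3(BJ)/def2-SVP barrier and the class's median together estimate the barrier that ωB97M-V/def2-TZVP would give, allowance 0.7 kcal/mol: in the class itself that held for eight of ten or more of the steps. Taken as it is, this step's barrier at B3LYP-D3(BJ)/def2-SVP misses the one at ωB97M-V/def2-TZVP by 5.7 kcal/mol; with the median added it reads 13.3 kcal/mol and misses by 0.4 kcal/mol: within the allowance. This step is one of the 338 steps counted.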